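`F[B-:9](F)([CH2:5][CH:2]=[CH2:3])[N+:7](Cc1ccco1)=[CH2:4]`

What changes in this step, atom by atom, and what barrier does it have?

Start with the groups on the reacting atoms: B9 carries two fluorine atoms, the allyl chain through C5, and N7, while N7 also carries the methylene C4 and another methylene that leads to a furan ring: `F[B-:9](F)([CH2:5][CH:2]=[CH2:3])[N+:7](Cc1ccco1)=[CH2:4]>>F[B:9](F)[N:7](Cc1ccco1)[CH2:4][CH2:3][CH:2]=[CH2:5]`.

As drawn, from left to right, this step is a transfer of the allyl group from boron to the imine carbon within the adduct of an allylborane with an imine, over a ring of six, giving an aminoborane.

The reactant is one molecule with two formal charges, minus on B9 and plus on N7. Its double bonds among the reacting atoms are drawn between C2 and C3 and between N7 and C4. C3 and C4 are both methylene ends, and C5 is the methylene bound to boron. C3-C4 forms, a new carbon-carbon bond joining those two ends. C5-B9 breaks. C3-C2 drops to a single bond, and C2-C5 rises to a double bond. N7-C4 drops to a single bond. In the product, N7 carries B9, the furan-bearing methylene and the four-carbon chain C4, C3, C2, C5, which ends in a terminal double bond at C5. B9 has three bonds, to its two fluorine atoms and to N7, and neither B9 nor N7 bears a formal charge.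

The structures are the gas-phase ones throughout, and a solvent model is laid on them in single-point calculations; the barriers told here are electronic energies, all at B3LYP-D3(BJ)/def2-SVP; every barrier is taken from the reactant at its lowest located minimum. The transition state computed for this step is a boat.

For this step the calculation gives a barrier of 10.2 kcal/mol in the gas phase and of 12.3 kcal/mol in a conductor-like polarizable continuum model of toluene: a change of +2.1 kcal/mol.

Taking the 81 counted steps of the class together, the barrier shifts by a median of +1.2 kcal/mol, in eight of ten steps by +0.5 kcal/mol to +1.8 kcal/mol; this step belongs to those counted and lies above that span.

For a further step that belongs to this class, the class's rule gives that step's barrier in the conductor-like model of toluene as the one in the gas phase plus 1.2 kcal/mol, in most cases within 0.7 kcal/mol, the span's greatest distance from the median; the margin tells how well the one medium's barrier can stand in for the other's, nothing on the continuum model's accuracy; more than half of the median shift is margin here (0.7 kcal/mol of 1.2 kcal/mol): the direction carries to a further step, the size much less so.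

This step's barrier by the rule is 10.2 kcal/mol plus 1.2 kcal/mol, which is 11.4 kcal/mol, and the calculation in the conductor-like model of toluene has 12.3 kcal/mol; the two lie 0.9 kcal/mol apart, outside the margin; the barrier in the gas phase, left as it is, lies 2.1 kcal/mol from the value computed in the conductor-like model of toluene.

How often such an estimate holds was counted on some computed cases of the class; for further cases it may hold less often.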